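Looking at `COC(=O)[N-:4][N+:2](C)=[CH2:6].c1cc(C[C:1]#[CH:9])co1>>COC(=O)[N:4]1[N:2](C)[CH2:6][C:1](Cc2ccoc2)=[CH:9]1`, the forecaster judged the alkyne to be essentially unactivated. N2 carries a methyl group, a double bond to the methylene end C6 and the formal positive charge. N4 carries the formal negative charge and a methyl carbamate group. In the alkyne, C9 is the terminal carbon, and C1 bears a methylene link to a furan ring. As drawn, from left to right, this step is a 1,3-dipolar cycloaddition of an azomethine imine to an alkyne. Partner A is `[CH2:6]=[N+:2](C)[N-:4]C(=O)OC`, which bears N2, N4 and C6, and partner B is `[CH:9]#[C:1]Cc1ccoc1`, which bears C1 and C9. Two bonds form, C6-C1 and N4-C9. C6-N2 drops to a single bond, and the triple bond between C1 and C9 ends as a double bond. The product as drawn holds a five-membered ring with its two nitrogens side by side.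

The forecaster reasoned that such an alkyne would make for an uneasy climb. The forecaster argued that uniting two molecules would add a further free-energy cost on top of the electronic barrier. For the geometry, the forecaster expected C6-C1 to be the shorter forming bond at the transition state and N4-C9 the longer one. The forecaster reasoned that the substituted carbon C1 would be the better acceptor of electron density arriving from the terminal end of the alkyne. The forecaster judged that the carbamate group would temper the charge on N4 and leave that nitrogen reluctant to commit early. The forecaster reasoned that both distances would remain above bonded values and that the alkyne would be only partly bent. The forecaster concluded that the transition state would be early and that the ring closure would be strongly exergonic.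

Now to the calculation. Unless something else is named, an energy here is a free energy (low modes after Grimme, 1 M) at ωB97M-V/def2-TZVP on geometries from B3LYP-D3(BJ)/def2-SVP in the gas phase and a barrier is counted from the separated molecules. How high is the climb from the two molecules? On that question the calculation arrives at a 19.3 kcal/mol barrier in free energy (low modes after Grimme, 1 M) above the separated molecules at ωB97M-V/def2-TZVP//B3LYP-D3(BJ)/def2-SVP in the gas phase. The blind forecast of 24.0 kcal/mol for the barrier in free energy (low modes after Grimme, 1 M) above the separated molecules at ωB97M-V/def2-TZVP//B3LYP-D3(BJ)/def2-SVP in the gas phase was 4.7 kcal/mol too high. The step as a whole has a reaction energy that comes to -51.4 kcal/mol in free energy (low modes after Grimme, 1 M) between the separate, relaxed molecules of the two sides at ωB97M-V/def2-TZVP//B3LYP-D3(BJ)/def2-SVP in the gas phase.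

What does it cost to bring the partners into the shape of the saddle point? The electronic distortion energy of partner A at B3LYP-D3(BJ)/def2-SVP in the gas phase, 8.9 kcal/mol, is larger than that of partner B, 7.8 kcal/mol. Against that cost stands an electronic interaction energy of -16.0 kcal/mol between the two distorted partners at the transition state at B3LYP-D3(BJ)/def2-SVP in the gas phase.

The optimised saddle point has a single imaginary frequency of 357i cm-1. C6-C1 makes up 72% of the stretching of the two forming bonds in the imaginary mode, and N4-C9 makes up 28% of the stretching of the two forming bonds in the imaginary mode. Now the distances, one bond at a time. At the methylene end the structure shows C6-C1 at 2.29 Å at the transition state. The forecast of 2.20 Å for C6-C1 was 0.09 Å too short, which counts as a hit. At the nitrogen end the structure shows N4-C9 at 2.23 Å. The forecast of 2.45 Å for N4-C9 was 0.22 Å too long. The guess that C6-C1 would be the shorter forming bond does not hold. The finished ring has C6-C1 at 1.51 Å at the product end of the path and N4-C9 at 1.40 Å.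

For the bonds at the saddle point, the charges are IAO charges and the bond orders are of Wiberg's kind, in the IAO basis, at B3LYP-D3(BJ)/def2-SVP. The forming bonds stand as C6-C1 with a bond order of 0.28 at the transition state and N4-C9 with a bond order of 0.26. The two bonds that were there from the start show C6-N2 with a bond order of 1.43 and C1-C9 with a bond order of 2.55. Along the path the bonds change in one stage. C6-C1 stands at 28% of its change in bond order at the transition state, and N4-C9 stands at 24% of its change in bond order. The two forming bonds have made 26% of their change in bond order on average. The blind forecast that the transition state would be early holds: the saddle point is early.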